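I start at the reactant end, with two separate molecules and nothing new bonded yet. The step as drawn is `CC(C)C[N+:1]#[C-:11].C[c:7]1[n:5][n:9][c:4](C)[n:10][n:3]1>>CC(C)C/[N:1]=[C:11]1\[C@@:7]2(C)[N:5]=[N:9][C@:4]1(C)[N:10]=[N:3]2`.

The step drawn here, read from left to right, is a [4+1] cycloaddition of an isocyanide to a 1,2,4,5-tetrazine.

I read the left side. N1 carries the isobutyl group and a triple bond to C11. N1 bears the formal plus charge and C11 the formal minus charge. C11 has no other neighbour. That settles the first partner.

Now the second partner. Its ring has six atoms, four nitrogens and two carbons. Each ring carbon bears a methyl group. C7 sits between N3 and N5. C4 sits between N9 and N10. N5 is joined to N9, and N3 is joined to N10. So C7 and C4 stand opposite each other in the ring.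

Now the right side. C11 is bonded to both C7 and C4. So two bonds form, C11-C7 and C11-C4, and both end on the one carbon C11. Nothing is drawn as breaking. C11-N1 is triple on the left and double on the right. C7-N3, C7-N5, N10-C4 and C4-N9 each drop to a single bond. N3-N10 and N9-N5 each rise to a double bond. Three links now join C7 and C4: C11 alone, the pair N5 and N9, and the pair N3 and N10. That is my map of the bonds, and I keep it.

I fix my terms now. Energies are given in electronic energy at B3LYP-D3(BJ)/def2-SVP in the gas phase, unless something else is named, and a barrier is counted from the complex of the two partners. The charges are IAO charges and the bond orders are of Wiberg's kind, in the IAO basis.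

I watch C11 and its distances to C7 and C4.

At 1% of the stretch of the path in which the bonds change the electronic energy at B3LYP-D3(BJ)/def2-SVP in the gas phase is 7.6 kcal/mol above the complex of the two partners, with C11-C7 at 2.59 Å (bond order 0.05), C11-C4 at 2.67 Å (0.05).

I stay with C11 and walk on.

Where does the transition state lie? The transition state comes at 41% of the stretch of the path in which the bonds change. That saddle point costs a 21.0 kcal/mol barrier in electronic energy above the complex of the two partners at B3LYP-D3(BJ)/def2-SVP in the gas phase. Beside it I set a 22.5 kcal/mol barrier in electronic energy above the complex of the two partners at ωB97M-V/def2-TZVP//B3LYP-D3(BJ)/def2-SVP in the gas phase.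

Which of C11-C7 and C11-C4 has come further there? C11-C7 and C11-C4 are about equally far along at the transition state.

How much of the change in bond order is done at that point? The two forming bonds have made 45% of their change in bond order at the transition state, on average: by that measure (under 40% early, over 60% late) it is central; where it lies on the way, in per cent of the stretch, is another measure.

Do C11-C7 and C11-C4 change together or one after the other? Along the path C11-C7 and C11-C4 change together. Along the path the bonds change in one stage.

Where does each of the two pass the midpoint of its change? C11-C7 reaches half of its change at 43% of the stretch of the path in which the bonds change. C11-C4 reaches half of its change at 45% of that stretch.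

I turn once more to C11, C7 and C4.

At 100% of the stretch of the path in which the bonds change the electronic energy at B3LYP-D3(BJ)/def2-SVP in the gas phase is 6.8 kcal/mol above the complex of the two partners, with C11-C7 at 1.58 Å (bond order 0.83), C11-C4 at 1.61 Å (0.82). The point at 100% of that stretch is not the path's end: its energy stands 5.1 kcal/mol above the minimum at the product end of the path. Then comes a reaction energy in electronic energy between the minima at the two ends of the path at B3LYP-D3(BJ)/def2-SVP in the gas phase that comes to 1.7 kcal/mol.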